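Read this step slowly, from left to right: `CC(=O)[N-:5]/[N+:7](C)=[N:6]/C.CC(=O)O[CH:8]=[CH2:2]>>CC(=O)O[C@H:8]1[N:6](C)[N:7](C)[N:5](C(C)=O)[CH2:2]1`.

The forecaster thought about polarity at once. It reasoned that the acetoxy oxygen would push electron density into the double bond. C2 would then be the nucleophilic end, and C8 would be the carbon best able to bear positive charge. It reasoned that the acetyl group on N5 would pull density away from that terminus. It argued that N6 would stay the more electrophilic end of the dipole.

Before you follow that thought any further, get the atoms straight. The step drawn here, read from left to right, is a 1,3-dipolar cycloaddition of an azimine to an alkene. Partner A is `C/[N:6]=[N+:7](\C)[N-:5]C(C)=O`, which bears N5, N6 and N7, and partner B is `[CH2:2]=[CH:8]OC(C)=O`, which bears C2 and C8.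

Look at partner A. N5 bears the acetyl group and the formal negative charge. N7, the middle atom, bears a methyl group and the formal positive charge. N6, at the other end, bears a methyl group as well. Now look at partner B: C8 bears the acetoxy group, and C2 is the methylene end. Which bonds have to change? N6-C8 forms and N5-C2 forms, while C8-C2 drops to a single bond and N6-N7 drops to a single bond. Count the atoms of the product and you find a five-membered ring with three adjacent nitrogens.

Now back to the forecaster. What did it make of this pairing of ends? The forecaster judged the pairing no clean donor-to-acceptor match. It expected N5-C2 to be the shorter forming bond at the transition state and N6-C8 the longer one. The forecaster judged the electronic match mediocre and neither partner strongly activated. It expected a barrier to suit that mediocre match. It also expected a transition state midway along the path.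

Now you leave the structures and open the calculation. Its saddle point has a single imaginary frequency of 385i cm-1, and along the path the bonds change in one stage.

Take N6-C8 now, the bond at the acetoxy-bearing carbon. The optimised structure has an N6-C8 distance of 2.15 Å at the transition state. The forecast of 2.40 Å for N6-C8 came out 0.25 Å too long.

Then turn to the other end of the dipole. Here the same structure has an N5-C2 distance of 2.02 Å. The forecast of 2.15 Å for N5-C2 came out 0.13 Å too long, which counts as a hit.

Where do these two bonds finish? Next along the path comes an N6-C8 distance of 1.41 Å at the product end of the path, with an N5-C2 distance of 1.46 Å.

How far have the bonds come at the saddle point? For that question you need a measure of bonding, and the bond orders are of Wiberg's kind, in the IAO basis and the charges are IAO charges, at B3LYP-D3(BJ)/def2-SVP. The forming pair shows N6-C8 with a bond order of 0.37 at the transition state and N5-C2 with a bond order of 0.43. Beside them stand N6-N7 with a bond order of 1.32 and C8-C2 with a bond order of 1.42. Turn those orders into progress along the path: N6-C8 stands at 34% of its change in bond order, and N5-C2 stands at 44% of its change in bond order. The structure also carries a synchronicity of 0.87 at the transition state. The two forming bonds have made 39% of their change in bond order on average at the transition state. The blind forecast that the transition state would be central does not hold: the saddle point is early.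

Now the energies. Keep one convention in mind as you read them: barriers are counted from the separated molecules; unless something else is named they are given in electronic energy, in the gas phase, at ωB97M-V/def2-TZVP//B3LYP-D3(BJ)/def2-SVP.

What does it cost to bring the two partners into this shape, and what do they pay back? The 9.2 kcal/mol of electronic energy to distort partner A, the 14.1 kcal/mol of electronic energy to distort partner B and the electronic interaction energy of -16.3 kcal/mol between them add up to the barrier of 7.0 kcal/mol in electronic energy above the separated molecules at B3LYP-D3(BJ)/def2-SVP in the gas phase.

And what does the whole step deliver once the ring is closed? The calculation places it at a reaction energy of -55.5 kcal/mol in electronic energy between the separate, relaxed molecules of the two sides at ωB97M-V/def2-TZVP//B3LYP-D3(BJ)/def2-SVP in the gas phase.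

That leaves the height of the barrier itself. Keeping the structures of the saddle point and of the minima on both sides as B3LYP-D3(BJ)/def2-SVP gave them, the barrier in electronic energy above the separated molecules in the gas phase is 7.0 kcal/mol at B3LYP-D3(BJ)/def2-SVP, 14.6 kcal/mol at B3LYP-D3(BJ)/def2-TZVP, 13.7 kcal/mol at M06-2X/6-311+G(d,p), 14.6 kcal/mol at ωB97X-D/6-311+G(d,p) and 16.7 kcal/mol at ωB97M-V/def2-TZVP. The blind forecast of 21.0 kcal/mol for the barrier in electronic energy above the separated molecules at ωB97M-V/def2-TZVP//B3LYP-D3(BJ)/def2-SVP in the gas phase came out 4.3 kcal/mol too high. This step's numbers are for its endo transition state.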